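What has to be known first is what sits where, and the drawn reaction says it: `C/[C:9](CC#N)=[S+:4]\[O-:2].FC(F)(F)[C:8]#[CH:1]>>C[C@:9]1(CC#N)[S:4][O:2][CH:1]=[C:8]1C(F)(F)F`. C9 carries a methyl group and a cyanomethyl group and is double-bonded to S4, and S4 carries O2. In the alkyne, C8 carries the trifluoromethyl group and C1 carries one hydrogen. The step drawn here, read from left to right, is a 1,3-dipolar cycloaddition of a sulfine (a thiocarbonyl oxide) to an alkyne. The new bonds are C9-C8 and O2-C1. C9-S4 drops to a single bond, and C8-C1 drops from a triple to a double bond. The product ring holds five atoms: C9, S4, O2, C1 and C8.

What might one expect from these structures alone? The forecaster reasoned that an alkyne should react less readily than a comparable alkene because bending it toward the product would be costly. It thought the in-plane pi bond less polarizable as well. A barrier a little above that of a comparable alkene was expected. For the energy of the whole step, the forecaster reasoned that two strong sigma bonds would replace weaker pi components. It expected the retained carbon-carbon double bond to recover much of the alkyne's unsaturation energy. It judged the weak sulfur-oxygen single bond in the ring to count against this.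

Before any height can be trusted, its terms must be fixed. Unless something else is named, an energy here is an electronic energy at ωB97M-V/def2-TZVP on geometries from B3LYP-D3(BJ)/def2-SVP in the gas phase, and a barrier is counted from the separated molecules. For the saddle point, the calculation gives a 19.9 kcal/mol barrier in electronic energy above the separated molecules at ωB97M-V/def2-TZVP//B3LYP-D3(BJ)/def2-SVP in the gas phase. The blind forecast of 19.0 kcal/mol for the barrier in electronic energy above the separated molecules at ωB97M-V/def2-TZVP//B3LYP-D3(BJ)/def2-SVP in the gas phase came out 0.9 kcal/mol too low, which counts as a hit.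

Is that the whole answer? Zero-point energy is the vibrational energy that a molecule keeps even in its lowest state. Counting it, the saddle point stands at a 21.0 kcal/mol barrier in electronic energy with zero-point energy above the separated molecules at ωB97M-V/def2-TZVP//B3LYP-D3(BJ)/def2-SVP in the gas phase. Enthalpy brings a 20.5 kcal/mol barrier in enthalpy above the separated molecules at ωB97M-V/def2-TZVP//B3LYP-D3(BJ)/def2-SVP in the gas phase. The free energy comes out as a 33.9 kcal/mol barrier in free energy (harmonic, 1 atm) above the separated molecules at ωB97M-V/def2-TZVP//B3LYP-D3(BJ)/def2-SVP in the gas phase. What of the low modes? Their treatment after Grimme brings a 34.4 kcal/mol barrier in free energy (low modes after Grimme, 1 atm) above the separated molecules at ωB97M-V/def2-TZVP//B3LYP-D3(BJ)/def2-SVP in the gas phase. And the standard state? The calculation has a 32.0 kcal/mol barrier in free energy (harmonic, 1 M) above the separated molecules at ωB97M-V/def2-TZVP//B3LYP-D3(BJ)/def2-SVP in the gas phase, and beside it a 32.6 kcal/mol barrier in free energy (low modes after Grimme, 1 M) above the separated molecules at ωB97M-V/def2-TZVP//B3LYP-D3(BJ)/def2-SVP in the gas phase.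

How much hangs on the method? The barrier in electronic energy above the separated molecules in the gas phase, always with the saddle point and the minima on both sides as optimised at B3LYP-D3(BJ)/def2-SVP, comes to 9.3 kcal/mol at B3LYP-D3(BJ)/def2-SVP, 18.5 kcal/mol at B3LYP-D3(BJ)/def2-TZVP, 14.1 kcal/mol at M06-2X/6-311+G(d,p), 14.2 kcal/mol at ωB97X-D/def2-SVP and 19.9 kcal/mol at ωB97M-V/def2-TZVP. Each change can also be stated by itself. One comparison: in electronic energy in the gas phase, the change from B3LYP-D3(BJ)/def2-SVP to B3LYP-D3(BJ)/def2-TZVP//B3LYP-D3(BJ)/def2-SVP raises the barrier, counted from the separated molecules, by 9.2 kcal/mol. A second: in electronic energy in the gas phase, the change from B3LYP-D3(BJ)/def2-SVP to M06-2X/6-311+G(d,p)//B3LYP-D3(BJ)/def2-SVP raises the barrier, counted from the separated molecules, by 4.9 kcal/mol. A third: in electronic energy in the gas phase, the change from B3LYP-D3(BJ)/def2-SVP to ωB97X-D/def2-SVP//B3LYP-D3(BJ)/def2-SVP raises the barrier, counted from the separated molecules, by 4.9 kcal/mol.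

Where does the step lead? The path ends with a reaction energy of -51.7 kcal/mol in electronic energy between the minima at the two ends of the path at ωB97M-V/def2-TZVP//B3LYP-D3(BJ)/def2-SVP in the gas phase. The same path carries a reaction energy of -60.9 kcal/mol in electronic energy between the minima at the two ends of the path at B3LYP-D3(BJ)/def2-SVP in the gas phase. The separated molecules show a reaction energy of -57.4 kcal/mol in electronic energy between the separate, relaxed molecules of the two sides at ωB97M-V/def2-TZVP//B3LYP-D3(BJ)/def2-SVP in the gas phase. The blind forecast of -33.0 kcal/mol for the reaction energy in electronic energy between the separate, relaxed molecules of the two sides at ωB97M-V/def2-TZVP//B3LYP-D3(BJ)/def2-SVP in the gas phase came out 24.4 kcal/mol too high.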